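`CC[C:7]#[CH:4].Cl[B:2](Cl)[Cl:1]>>CC/[C:7](=[CH:4]/[B:2](Cl)Cl)[Cl:1]`

`FC(F)(F)[C:7]#[CH:4].Cl[B:2](Cl)[Cl:1]>>FC(F)(F)/[C:7](=[CH:4]/[B:2](Cl)Cl)[Cl:1]`

Each of the two reactions drawn here, read from left to right, is a haloboration of an alkyne, boron and the halogen adding to one side over four centres.

One swap separates the two drawings: the ethyl member has an ethyl group on C7, and the trifluoromethyl member has a trifluoromethyl group on that same carbon. Everything else is identical. Each alkyne is terminal. C4 is the end carbon and carries one hydrogen, C7 is the inner carbon and carries the varied group, and C4-C7 is the triple bond. The partner in both reactions is boron trichloride: B2 bears three chlorines, and one of them is labelled Cl1. The bond changes are the same in both members: C4-B2 forms, C7-Cl1 forms, and B2-Cl1 breaks. C4-C7 is triple in the alkyne and double in the product. Note the position: the varied group sits directly on a reacting atom, C7, the carbon that takes up Cl1. The two unlabelled chlorines stay on B2. Each product is an alkene with a dichloroboron group and a hydrogen on C4, and with Cl1 and the varied group on C7.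

Every barrier below is an electronic energy in the gas phase; a barrier means, for both members, the height above the separated molecules; the geometries come from B3LYP-D3(BJ)/def2-SVP for both levels; gaps of 1.0 kcal/mol or less are left uncalled.

At B3LYP/def2-SVP one finds a barrier of 14.0 kcal/mol for the ethyl member and of 26.4 kcal/mol for the trifluoromethyl member; the ethyl member's is the lower by 12.4 kcal/mol.

At B3LYP-D3(BJ)/def2-SVP the barrier is 7.1 kcal/mol for the ethyl member and 19.8 kcal/mol for the trifluoromethyl member; the ethyl member's is the lower by 12.7 kcal/mol.

From B3LYP/def2-SVP to B3LYP-D3(BJ)/def2-SVP the ethyl member's barrier moves by -6.9 kcal/mol and the trifluoromethyl member's by -6.6 kcal/mol: the gap (the trifluoromethyl member's barrier less the ethyl member's) goes from +12.4 kcal/mol to +12.7 kcal/mol and so moves by 0.3 kcal/mol.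

Taking the counted pairs of the class together, 34 pairs of 39 reactions, the same change of level moves a barrier by 7.3 kcal/mol in the median and a pair's gap by 0.7 kcal/mol, sizes without sign; eight of ten gaps move by 1.7 kcal/mol or less; counted over the 26 pairs whose gap is called at B3LYP/def2-SVP: the same order at B3LYP-D3(BJ)/def2-SVP in 25, the other order in none, too close to call in 1; this pair is among those counted.

As for a further pair of this class, what the gap is at B3LYP/def2-SVP serves as the estimate at B3LYP-D3(BJ)/def2-SVP, and eight of ten stay within 1.7 kcal/mol of that; the barriers themselves move at least twice as far: 7.3 kcal/mol in the median against 0.7 kcal/mol; how true either level is lies outside these numbers.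

The gap of this pair moves by 0.3 kcal/mol, which lies within the 1.7 kcal/mol that covers eight cases of ten; the ethyl member has the lower barrier at B3LYP/def2-SVP and at B3LYP-D3(BJ)/def2-SVP alike: the order holds.

How often such an estimate holds was counted on some computed cases of the class; for further cases it may hold less often.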